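Bonds to make and break in `Cc1ccc[n:2]c1.[CH3:4][Br:1]>>Cc1ccc[n+:2]([CH3:4])c1.[Br-:1]`: N2-C4 forms, C4-Br1 breaks. As drawn, from left to right, this step is a Menshutkin-type alkylation of an azine at nitrogen by an alkyl halide.

Reading the left side: a six-membered ring with one nitrogen, N2, and a methyl group on a ring carbon, with one ring carbon between that position and N2. Beside it, C4 is a methyl carbon carrying Br1. Reading the right side: N2 is bonded to two ring carbons and to C4 and has a formal positive charge, while Br1 stands alone with a formal negative charge. Two neutral molecules go in and two ions come out.

Note to self: this one saddle point can be quoted as several barriers, all correct. How high is it in bare electronic energy? Where does it land as each thermal term comes in? What happens to it on the same geometries at other levels?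

I start from the bare number. Energies are given in electronic energy at ωB97M-V/def2-TZVP//B3LYP-D3(BJ)/ma-def2-SVP (with p functions on hydrogen) in a conductor-like polarizable continuum model of acetonitrile, unless something else is named, and a barrier is counted from the separated molecules; the geometries were optimised in that medium too. The saddle point carries a 14.7 kcal/mol barrier in electronic energy above the separated molecules at ωB97M-V/def2-TZVP//B3LYP-D3(BJ)/ma-def2-SVP (with p functions on hydrogen) in a conductor-like polarizable continuum model of acetonitrile.

Zero-point energy is the first term to bring in, and with it the calculation has a 15.4 kcal/mol barrier in electronic energy with zero-point energy above the separated molecules at ωB97M-V/def2-TZVP//B3LYP-D3(BJ)/ma-def2-SVP (with p functions on hydrogen) in a conductor-like polarizable continuum model of acetonitrile. Enthalpy is the next stop, at a 15.5 kcal/mol barrier in enthalpy above the separated molecules at ωB97M-V/def2-TZVP//B3LYP-D3(BJ)/ma-def2-SVP (with p functions on hydrogen) in a conductor-like polarizable continuum model of acetonitrile. Free energy comes after that, with a 24.3 kcal/mol barrier in free energy (harmonic, 1 atm) above the separated molecules at ωB97M-V/def2-TZVP//B3LYP-D3(BJ)/ma-def2-SVP (with p functions on hydrogen) in a conductor-like polarizable continuum model of acetonitrile. Then the low modes get their own treatment, which leaves a 25.6 kcal/mol barrier in free energy (low modes after Grimme, 1 atm) above the separated molecules at ωB97M-V/def2-TZVP//B3LYP-D3(BJ)/ma-def2-SVP (with p functions on hydrogen) in a conductor-like polarizable continuum model of acetonitrile.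

The last knob on this axis is the standard state. The standard state of a free energy for a dissolved species is the reference pressure or concentration at which each species is counted. Switching the reference from pressure to concentration gives a 22.4 kcal/mol barrier in free energy (harmonic, 1 M) above the separated molecules at ωB97M-V/def2-TZVP//B3LYP-D3(BJ)/ma-def2-SVP (with p functions on hydrogen) in a conductor-like polarizable continuum model of acetonitrile. With the low modes treated as just above, the same switch gives a 23.7 kcal/mol barrier in free energy (low modes after Grimme, 1 M) above the separated molecules at ωB97M-V/def2-TZVP//B3LYP-D3(BJ)/ma-def2-SVP (with p functions on hydrogen) in a conductor-like polarizable continuum model of acetonitrile.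

Now the level of theory, on structures that stay as they are. With the saddle point and the minima on both sides kept as optimised at B3LYP-D3(BJ)/ma-def2-SVP (with p functions on hydrogen), the barrier in electronic energy above the separated molecules in a conductor-like polarizable continuum model of acetonitrile comes to 9.3 kcal/mol at B3LYP-D3(BJ)/ma-def2-SVP (with p functions on hydrogen), 14.6 kcal/mol at M06-2X/def2-TZVP, 12.3 kcal/mol at PBE0-D3(BJ)/def2-TZVP, 15.0 kcal/mol at ωB97X-D/def2-TZVP and 14.7 kcal/mol at ωB97M-V/def2-TZVP.

Where does the step lead? This step has a reaction energy in electronic energy between the minima at the two ends of the path at B3LYP-D3(BJ)/ma-def2-SVP (with p functions on hydrogen) in a conductor-like polarizable continuum model of acetonitrile that comes to -25.6 kcal/mol. It also has a reaction energy in electronic energy between the minima at the two ends of the path at ωB97M-V/def2-TZVP//B3LYP-D3(BJ)/ma-def2-SVP (with p functions on hydrogen) in a conductor-like polarizable continuum model of acetonitrile that comes to -20.8 kcal/mol.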